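Student: How does the hydrogen get from the methyl group to the far methylene end, and how high is the climb?

Start with the reactant as drawn, `C1CCN([C:2](=[CH2:4])/[CH:8]=[CH:3]\[CH3:6])C1`. A pyrrolidine ring, five atoms as drawn, is attached through its nitrogen to C2. C2 carries a double bond to the terminal methylene carbon C4 and a single bond to C8. C8 is doubly bonded to C3, and C3 bears the methyl carbon C6, on which H6 sits. In the product, `C1CCN(/[C:2]([CH3:4])=[CH:8]/[CH:3]=[CH2:6])C1`, the former H6 is found on C4, which is now a methyl group on C2, and C6 is a terminal methylene. Reading the two drawings side by side gives the list of changes. H6-C6 breaks and H6-C4 forms. C6-C3 rises to a double bond and C8-C2 rises to a double bond. C3-C8 drops to a single bond and C2-C4 drops to a single bond.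

What would one say from the drawings alone? A forecaster who saw only the structures pictured a hydrogen migrating across the diene within one cyclic array of shifting bonds. The forecaster reasoned that the hydrogen would be partly bonded to both carbons at the top of the climb, so that neither of its two bonds should run in front of the other. The forecaster judged that the two sides should be close in energy, since both would be aminodienes with the same number of substituents on their double bonds. From that the forecaster inferred a transition state midway between the two ends. The path was expected to be smooth, with one barrier. For the height, the forecaster assumed the usual cost of such a migration and thought that donation from the nitrogen lone pair should take something off it.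

Now walk along the path. Two conventions are needed. For the energies, barriers are counted from the minimum at the reactant end of the path; unless something else is named they are given in electronic energy, in the gas phase, at B3LYP-D3(BJ)/def2-SVP. For the bonding, by bond order is meant the Wiberg bond order in the IAO basis, by charge the IAO charge.

Look at H6 and its two carbon partners on the reactant side of the summit: at 27% of the stretch of the path in which the bonds change the electronic energy at B3LYP-D3(BJ)/def2-SVP in the gas phase is 21.4 kcal/mol above the minimum at the reactant end of the path, with H6-C4 at 1.80 Å (bond order 0.13), H6-C6 at 1.14 Å (0.81).

The next thing to ask is where the summit lies. In the calculation the transition state lies at 50% of the stretch of the path in which the bonds change. At that place H6-C6 and H6-C4 are about equally far along at the transition state. On the position of the summit, the blind forecast that the transition state would be central holds: judged by how far the bond changes have come, the transition state is central.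

How high is it? The path's own top amounts to a barrier of 31.0 kcal/mol in electronic energy above the minimum at the reactant end of the path at B3LYP-D3(BJ)/def2-SVP in the gas phase. A single-point energy on the same geometries gives a barrier of 35.8 kcal/mol in electronic energy above the minimum at the reactant end of the path at ωB97M-V/def2-TZVP//B3LYP-D3(BJ)/def2-SVP in the gas phase. Regarding the height, the blind forecast of 32.0 kcal/mol for the barrier in electronic energy above the minimum at the reactant end of the path at B3LYP-D3(BJ)/def2-SVP in the gas phase lies 1.0 kcal/mol over the calculated value and counts as a hit.

Beyond the summit, keep your eye on the same two distances near the product end: at 96% of the stretch of the path in which the bonds change the electronic energy at B3LYP-D3(BJ)/def2-SVP in the gas phase is 11.6 kcal/mol above the minimum at the reactant end of the path, with H6-C4 at 1.11 Å (bond order 0.89), H6-C6 at 2.00 Å (0.05).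

Two questions remain, the sequence of the two bonds to H6 and the form of the path. As to the sequence, the blind forecast that the two bonds would change together along the path holds: along the path H6-C6 and H6-C4 change together. The forecast that the path would run in one stage holds: the path has a single stage.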